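What the forecaster could see was the drawing of the step, with its list of changing bonds, its level and its medium; the calculation's numbers stayed hidden from it. The step as drawn is `C/[C:7](=[CH:3]/[C:8](c1ccccc1F)=[O:5])[O:9][CH:1]=O>>C[C:7](/[CH:3]=[C:8](/c1ccccc1F)[O:5][CH:1]=O)=[O:9]`. As drawn, from left to right, this step is a 1,5-shift of an acyl group between the two oxygens of an enol ester of a 1,3-dicarbonyl compound.

In the reactant, the formyl carbon C1 is bonded to O9, and O9 sits on C7, the carbon that also bears the methyl group. C3 links C7 to C8, the carbon that bears the fluorophenyl ring and the carbonyl oxygen O5. Across the step, O5-C1 forms and O9-C1 breaks. On the chain between the two oxygens, C7-O9 rises to a double bond and C8-C3 rises to a double bond, while O5-C8 drops to a single bond and C3-C7 drops to a single bond. The product therefore carries the formyl group on O5, and O9 has become a ketone oxygen on the carbon with the methyl group.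

The forecaster pictured C1 as roughly tetrahedral and flanked by two partial carbon-oxygen bonds at the saddle point. The forecaster judged that an acyl carbon migrating in this way should make the step comparatively easy. It reasoned that making and breaking strong carbon-oxygen bonds in concert should still cost free energy. The forecaster thought that both sides were enol esters of the same dicarbonyl compound, so the transition state should be central. It reasoned that the methyl and aryl ends should disturb that balance slightly. The forecaster assumed that partial bonds to a carbonyl carbon should be long in this step, and that the forming O5-C1 should be marginally longer than the breaking O9-C1.

The calculation finds a saddle point with a single imaginary frequency of 337i cm-1, and the path has a single stage. The new carbon-oxygen bond has O5-C1 measuring 1.37 Å at the product end of the path and O5-C1 measuring 1.66 Å at the transition state. The forecast of 1.95 Å for O5-C1 came out 0.29 Å too long. The other bond at the formyl carbon has O9-C1 measuring 1.37 Å at the reactant end of the path and O9-C1 measuring 1.67 Å at the transition state. The forecast of 1.88 Å for O9-C1 came out 0.21 Å too long.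

How far have the bonds come? Bond orders are Wiberg bond orders in the IAO basis and charges are IAO charges, at B3LYP-D3(BJ)/def2-SVP. The bonds at the formyl carbon show an O5-C1 bond order of 0.54 at the transition state and an O9-C1 bond order of 0.54. Along the chain between the oxygens, the calculation shows a C8-C3 bond order of 1.36 and a C7-O9 bond order of 1.38. The same chain has an O5-C8 bond order of 1.33 and a C3-C7 bond order of 1.35. O5-C1 stands at 53% of its change in bond order, and O9-C1 stands at 48% of its change in bond order. The two forming and breaking bonds have made 51% of their change in bond order on average, with a synchronicity of 0.95 at the transition state. On the look of the saddle point, the blind forecast that the transition state would be central holds: the saddle point is central.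

The oxygen that receives the formyl group has -0.43 e on O5 at the reactant end of the path and -0.38 e on O5 at the transition state. The oxygen that releases it has -0.32 e on O9 at the reactant end of the path and -0.36 e on O9 at the transition state. The formyl carbon has 0.42 e on C1 at the reactant end of the path and 0.42 e on C1 at the transition state.

The energies come next. Unless something else is named, an energy here is a free energy (low modes after Grimme, 1 atm) at ωB97M-V/def2-TZVP on geometries from B3LYP-D3(BJ)/def2-SVP in the gas phase, and a barrier is counted from the minimum at the reactant end of the path. The step has a reaction energy of 0.2 kcal/mol in free energy (low modes after Grimme, 1 atm) between the minima at the two ends of the path at ωB97M-V/def2-TZVP//B3LYP-D3(BJ)/def2-SVP in the gas phase. For the climb to the saddle point, the calculation gives a barrier in free energy (low modes after Grimme, 1 atm) above the minimum at the reactant end of the path at ωB97M-V/def2-TZVP//B3LYP-D3(BJ)/def2-SVP in the gas phase that comes to 12.3 kcal/mol. The blind forecast of 28.0 kcal/mol for the barrier in free energy (low modes after Grimme, 1 atm) above the minimum at the reactant end of the path at ωB97M-V/def2-TZVP//B3LYP-D3(BJ)/def2-SVP in the gas phase came out 15.7 kcal/mol too high.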